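`O[C@@H](Cc1ccccc1)C[C:4](Cc1ccccc1)=[O:6].[RuH:5]<-1<-2<-3<-4<-56(<-[NH2:1]CC[N]6S(=O)(=O)C)<-[cH]6[cH]5[cH]4[cH]1[cH]3[cH]62`

The organic partner is a ketone whose carbonyl carbon C4 carries a benzyl group and a chain ending in a benzyl-substituted secondary alcohol, and it is bound to no atom of the ruthenium complex: `O[C@@H](Cc1ccccc1)C[C:4](Cc1ccccc1)=[O:6].[RuH:5]<-1<-2<-3<-4<-56(<-[NH2:1]CC[N]6S(=O)(=O)C)<-[cH]6[cH]5[cH]4[cH]1[cH]3[cH]62>>O[C@@H](Cc1ccccc1)C[C@H:4](Cc1ccccc1)[OH:6].[Ru:5]<-1<-2<-3<-4<-56(<-[cH]7[cH]5[cH]1[cH]2[cH]4[cH]73)[NH:1]CC[N]6S(=O)(C)=O`

What happens here is a transfer of two hydrogens, one from ruthenium and one from nitrogen, to a carbonyl group. The two drawn molecules form a single complex at the start and at the end. The neural network potential OrbMol v2 produced the energies and coordinates. The ligands of Ru5 at the start include benzene and a mesylated ethylenediamine. Ru5 also carries the hydride H5, the sulfonamide nitrogen is bonded to the metal, and the amine nitrogen N1 carries H1 and a second hydrogen. This is a single step of the cycle, from a complex treated as already formed. As the drawing has it, C4-H5 and O6-H1 form, and Ru5-H5 and N1-H1 break. The drawn product is a diol with a new stereocentre at C4.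

The forecaster had the structures, the type of step, the method and a remark on the start, and no number. The forecaster expected the hydride H5 to reach C4 first while the proton H1 stayed mostly on N1 and moved late, in one concerted but asynchronous passage through the cycle of Ru5, H5, C4, O6, H1 and N1. It reasoned that the mesyl group would draw electron density from the metal, leaving H5 somewhat less hydridic and the barrier slightly higher, while H1 became more acidic and the amido product gained stability. It judged that benzene, a modest donor, added little steric strain, and that the aliphatic ketone was fairly electrophilic and lost no conjugation on reduction. It also reasoned that any contact of the pendant hydroxyl with the carbonyl or sulfonyl oxygen mainly lowered the starting minimum in the gas phase, and it settled on a modest barrier measured from a well-bound encounter complex. It expected a reaction energy near neutral and slightly uphill, the new carbon-hydrogen and oxygen-hydrogen bonds paying for the lost metal hydride and the unsaturated metal centre, with help from the amido nitrogen's donation to the metal and from hydrogen bonding by the product alcohol. At the saddle point it pictured the Ru5-H5 bond stretched only a little, with C4-H5 still long but well engaged.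

At the transition state C4-H5 comes to 1.20 Å. The guess for C4-H5 at the saddle point, 1.55 Å, lay 0.35 Å too long. Ru5-H5 is 1.99 Å at the saddle point. For Ru5-H5 at the transition state the forecast was 1.72 Å, 0.27 Å too short. N1-H1 is 1.15 Å in the transition structure, and O6-H1 is 1.38 Å in the transition state. At the transition state the hydride lies nearer to carbon than to the metal but still bridges both, and the proton is on the move. At the saddle point the angle Ru5-H5-C4 comes to 152°, and the angle N1-H1-O6 is 168° at the saddle point. At the saddle point O6-C4 is 1.33 Å, and at the saddle point Ru5-N1 stands at 2.09 Å. No bond lengths are given for the start and the end, as too few were checked. A stop on the way, at an ion pair in which only the hydride has moved, is not ruled out by this method, and it would mean a second saddle point.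

OrbMol v2 aims to copy ωB97M-V/def2-TZVPD; a small network taught at this level on like steps corrected its electronic energies. Zero-point energy is missing from the electronic energies, while a hydrogen moves in this step. Barriers count from the starting form, in gas-phase electronic energy. The reactant form faces a barrier of 17.0 kcal/mol. The start is one located arrangement of the partners, in one conformer, which need not be the lowest. The forecast of 10.0 kcal/mol for the barrier was 7.0 kcal/mol too low. The second minimum sits 1.0 kcal/mol above the first. The same transition state carries a return barrier of 16.0 kcal/mol. The guess of 3.0 kcal/mol for end minus start was 2.0 kcal/mol too high.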